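Start with the groups on the reacting atoms in `CC[C:4](C)=[N+:7]=[N-:2].OC[C:9]#[CH:3]>>CC[C@:4]1(C)[N:7]=[N:2][C:9](CO)=[CH:3]1`. C4, the carbon of the diazo unit, carries a methyl group and an ethyl group and has no hydrogen. Bonded to it stands N7, with the formal positive charge, and at the end of the chain you find N2, with the formal negative charge. Now the other molecule, a terminal alkyne. C3 carries one hydrogen and C9 carries the hydroxymethyl group, so you can tell the two alkyne carbons apart. The hydroxyl oxygen stands one carbon away from C9, and its bonds stay as drawn.

Which end of the diazo unit meets which alkyne carbon? Read the product: C4 is bonded to C3, and N2 is bonded to C9. So two bonds form, C4-C3 and N2-C9, and the unsubstituted alkyne carbon ends up on the carbon with the methyl and ethyl groups. What becomes of the bonds already there? C4-N7 drops to a single bond, and C3-C9 drops from a triple to a double bond. N7-N2 is drawn as a double bond on both sides of the arrow.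

What do you get in the product? C4, N7, N2, C9 and C3 make up a five-membered ring with the two nitrogens side by side. C9 still holds the hydroxymethyl group and C3 its hydrogen. C4 now has four different neighbours: the methyl group, the ethyl group, N7 and C3. It is a stereocentre, and the drawing shows one configuration.

And the saddle point between the two sides? There the reacting atoms form a ring of five atoms. How high is it?

Energies are electronic, at B3LYP-D3(BJ)/def2-SVP; the barrier is counted from the complex of the two partners; each number in a solvent rests on single points at the gas-phase geometries and is set against the gas phase; 0.5 kcal/mol or less counts as about the same. The calculation finds a barrier of 15.9 kcal/mol in the gas phase. For acetonitrile, the conductor-like model leaves the barrier unchanged to the tenth of a kcal/mol; SMD lowers it by 0.2 kcal/mol: both count as about the same as in the gas phase. For toluene, the conductor-like model leaves the barrier unchanged to the tenth of a kcal/mol; SMD lowers it by 0.2 kcal/mol: both count as about the same as in the gas phase. Acetonitrile and toluene leave the barrier about where the other does, 0.0 kcal/mol apart, both in the conductor-like model. Charges are IAO charges. The labelled atoms are the diazo carbon C4, the nitrogens N7 and N2, and the alkyne carbons C9 and C3: C4-C3 and N2-C9 form, C4-N7 drops to a single bond and C3-C9 drops to a double bond. At the transition state the labelled atoms bear about as much charge, signs aside, as at the reactant end of the path. Of every 100 steps computed alike whose labelled atoms bear about as much charge, signs aside, at the transition state, acetonitrile in the conductor-like model lowers the barrier in 51, leaves it about the same in 33 and raises it in 16: this step is one of the 33 with about the same barrier; in SMD acetonitrile leaves this step's barrier about the same.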